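Here is the step as a scheme on the page: `Fc1ccccc1[CH2:3][OH:1].C/[CH:9]=[N:4]/C>>Fc1ccccc1[CH:3]=[O:1].C[CH2:9][NH:4]C`. The step drawn here, read from left to right, is an uncatalysed transfer of two hydrogens from an alcohol to an imine.

Read the left side group by group. The alcohol is a benzyl alcohol: C3 carries the hydroxyl oxygen O1, a benzene ring and two hydrogens. One of those hydrogens is named H3; the other has no label and stays on C3 through the step. O1 is bonded to C3 and to H1. The ring has six carbons, and a fluorine stands on the ring carbon next to the one that carries C3. That fluorine is bonded to no reacting atom.

The imine is a small molecule with no ring. C9 is double-bonded to N4, and it also bears a methyl group and one hydrogen. N4 bears a methyl group and has no hydrogen on it.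

Now the changes across the arrow. H3-C3 breaks and H3-C9 forms, so the hydrogen taken from carbon ends up on carbon. O1-H1 breaks and H1-N4 forms, so the hydrogen taken from oxygen ends up on nitrogen. C3-O1 rises to a double bond, and C9-N4 drops to a single bond. The alcohol gives up two hydrogens and the imine takes up two. No carbon, nitrogen or oxygen of one molecule ends up bonded to a carbon, nitrogen or oxygen of the other.

What is new on the right is an aldehyde, `[O:1]=[CH:3]c1ccccc1F`, with a carbonyl group at C3 and one hydrogen left there, and a secondary amine, `C[CH2:9][NH:4]C`, with a second hydrogen on C9 and a hydrogen on N4.

Counted from the separated molecules; in this class two molecules meet at the saddle point; all at B3LYP-D3(BJ)/def2-SVP, geometries and harmonic frequencies too, as ideal gases at 298.15 K and 1 atm each. A Gibbs free energy of activation adds to the electronic barrier the changes in zero-point energy, thermal enthalpy and, times minus the temperature, entropy. In electronic energy 15.6 kcal/mol, in free energy 26.2 kcal/mol: this reaction's correction comes to +10.6 kcal/mol. By itself the entropy term is +12.8 kcal/mol: two molecules that moved freely are one unit at the saddle point, and that motion is now vibration. Four in five of 76 counted reactions of the class show a correction from +10.0 kcal/mol to +12.3 kcal/mol, median +10.6 kcal/mol; here it lies inside that range. For a further reaction of the class: its electronic barrier plus 10.6 kcal/mol, margin 1.7 kcal/mol: enough in at least four of five counted reactions. 15.6 kcal/mol plus 10.6 kcal/mol makes 26.2 kcal/mol; computed: 26.2 kcal/mol; the gap, 0.0 kcal/mol, lies inside the margin. With the geometries unchanged, a better level, ωB97M-V/def2-TZVP, gives this step an electronic barrier of 26.0 kcal/mol.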